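`CCC[C:8]#[N+:1][S-:3].C[C:4]#[C:9]C(F)(F)F`

A propyl group sits on C8 of the first molecule. C8 is triple-bonded to N1, which carries the positive charge, and N1 is bonded to S3, which carries the negative charge. In the second molecule a triple bond joins C4 and C9, with a methyl group on C4 and a trifluoromethyl group on C9. I write the step out before going further: `CCC[C:8]#[N+:1][S-:3].C[C:4]#[C:9]C(F)(F)F>>CCC[c:8]1[n:1][s:3][c:4](C)[c:9]1C(F)(F)F`. So C8-C9 forms and S3-C4 forms. The product is drawn with a five-membered ring.

The step drawn here, read from left to right, is a 1,3-dipolar cycloaddition of a nitrile sulfide to an alkyne.

What should the energy look like? The forecaster reasoned that two pi bonds would be traded for two sigma bonds. It expected the new ring to add further stabilisation. It thought the dipole would have little to lose, and it concluded that the reaction would run strongly downhill. For the climb, the forecaster reasoned that the trifluoromethyl group would lower the empty pi orbital of the alkyne. It expected a favourable interaction with the dipole. It judged that bending the dipole and distorting the alkyne would be the main cost.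

Now I fix my terms. Energies are given in electronic energy at ωB97M-V/def2-TZVP//B3LYP-D3(BJ)/def2-SVP in the gas phase, unless something else is named, and a barrier is counted from the separated molecules. For this saddle point the calculation gives a barrier in electronic energy above the separated molecules at ωB97M-V/def2-TZVP//B3LYP-D3(BJ)/def2-SVP in the gas phase that comes to 7.9 kcal/mol. The blind forecast of 11.0 kcal/mol for the barrier in electronic energy above the separated molecules at ωB97M-V/def2-TZVP//B3LYP-D3(BJ)/def2-SVP in the gas phase came out 3.1 kcal/mol too high.

From where do I count? I also get a barrier in electronic energy above the complex of the two partners at ωB97M-V/def2-TZVP//B3LYP-D3(BJ)/def2-SVP in the gas phase that comes to 14.2 kcal/mol. Counted from the complex of the two partners the barrier in electronic energy at B3LYP-D3(BJ)/def2-SVP in the gas phase is 8.5 kcal/mol higher than counted from the separated molecules. Keep basis-set superposition in mind: with a double-zeta basis, partners that sit close use each other's basis functions, so the complex and the saddle point both come out a few kcal/mol too low relative to the separated molecules.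

Next I keep the geometries and change the method. With the saddle point and the minima on both sides kept as optimised at B3LYP-D3(BJ)/def2-SVP, the barrier in electronic energy above the separated molecules in the gas phase comes to 3.2 kcal/mol at B3LYP-D3(BJ)/def2-SVP, 11.0 kcal/mol at B3LYP/6-31G(d), 7.3 kcal/mol at M06-2X/6-31G(d), 9.4 kcal/mol at ωB97X-D/6-311+G(d,p) and 7.9 kcal/mol at ωB97M-V/def2-TZVP. I go through the shifts one at a time. First, in electronic energy in the gas phase, the change from B3LYP-D3(BJ)/def2-SVP to B3LYP/6-31G(d)//B3LYP-D3(BJ)/def2-SVP raises the barrier, counted from the separated molecules, by 7.9 kcal/mol. Second, in electronic energy in the gas phase, the change from B3LYP-D3(BJ)/def2-SVP to M06-2X/6-31G(d)//B3LYP-D3(BJ)/def2-SVP raises the barrier, counted from the separated molecules, by 4.2 kcal/mol. Third, in electronic energy in the gas phase, the change from B3LYP-D3(BJ)/def2-SVP to ωB97X-D/6-311+G(d,p)//B3LYP-D3(BJ)/def2-SVP raises the barrier, counted from the separated molecules, by 6.3 kcal/mol.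

Now I turn to where the step leads. I start with a reaction energy of -73.8 kcal/mol in electronic energy between the minima at the two ends of the path at B3LYP-D3(BJ)/def2-SVP in the gas phase. I then take a reaction energy of -81.1 kcal/mol in electronic energy between the minima at the two ends of the path at ωB97M-V/def2-TZVP//B3LYP-D3(BJ)/def2-SVP in the gas phase. I finish with a reaction energy of -87.6 kcal/mol in electronic energy between the separate, relaxed molecules of the two sides at ωB97M-V/def2-TZVP//B3LYP-D3(BJ)/def2-SVP in the gas phase. The blind forecast of -78.0 kcal/mol for the reaction energy in electronic energy between the separate, relaxed molecules of the two sides at ωB97M-V/def2-TZVP//B3LYP-D3(BJ)/def2-SVP in the gas phase came out 9.6 kcal/mol too high.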